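What sits on the reacting atoms? Read it off the drawing: `CC[N:8]=[N+:7]=[N-:1].COC(=O)CC[C:2]#[CH:3]>>CC[n:8]1[n:7][n:1][cH:3][c:2]1CCC(=O)OC`. As drawn, from left to right, this step is a 1,3-dipolar cycloaddition of an azide to an alkyne. Start with the azide, `CC[N:8]=[N+:7]=[N-:1]`: you have a chain of three nitrogens, N8, N7 and N1, with an ethyl group on N8, a formal positive charge on N7 and a formal negative charge on N1. Now the alkyne, `[CH:3]#[C:2]CCC(=O)OC`. What does each of its two carbons carry? C3 carries a hydrogen; C2 carries a chain of two methylene groups that ends in a methyl ester group. Which new bonds do you have to draw? Two: N8-C2 forms and N1-C3 forms. N8-N7 and N7-N1, both drawn double in the azide, stand as ring bonds in the product, as does C2-C3, drawn triple in the alkyne. Where do the groups end up? In the product, `CC[n:8]1[n:7][n:1][cH:3][c:2]1CCC(=O)OC`, a ring of five atoms runs N8, N7, N1, C3, C2, and it carries no formal charge. The ethyl group on N8 and the ester-bearing chain on C2 stand on neighbouring ring atoms.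

Every structure stays as optimised in the gas phase; a solvent model changes the energy alone; barriers are heights above the separated molecules; barriers are told in electronic energy, at B3LYP-D3(BJ)/def2-SVP. For this step the calculation gives a barrier of 12.6 kcal/mol in the gas phase and of 15.3 kcal/mol in a conductor-like polarizable continuum model of acetonitrile, and the shift is +2.7 kcal/mol. Among the steps counted for the class, 486 in all, the same change of medium shifts the barrier by +2.0 kcal/mol in the median, and by +1.0 kcal/mol to +3.1 kcal/mol in eight of ten; this step, itself counted, lies within that span. If a further step of this class is in question, add 2.0 kcal/mol to its barrier in the gas phase to estimate the one in the conductor-like model of acetonitrile, in most cases within 1.1 kcal/mol, the farthest that the span runs from its median; that margin is on the change of medium alone; more than half of the median shift is margin here (1.1 kcal/mol of 2.0 kcal/mol): the direction carries to a further step, the size much less so. On the present step 12.6 kcal/mol plus 2.0 kcal/mol comes out at 14.6 kcal/mol; the barrier computed in the conductor-like model of acetonitrile is 15.3 kcal/mol; the two lie 0.7 kcal/mol apart, inside the margin; had nothing been added, 2.7 kcal/mol would lie between the two.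

How often such an estimate holds was counted on some computed cases of the class; for further cases it may hold less often.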